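The azide `CC(C)[N:1]=[N+:5]=[N-:4]` carries an isopropyl group on N1, the nitrogen at one end of a chain of three nitrogens. N5 is the central atom of that chain and bears the formal positive charge as drawn. N4 is the terminal atom, bears the formal negative charge and has no substituent. The alkene `[CH2:2]=[C:9](C)C` has two unlike ends: C9 holds two methyl groups, while C2 is a plain methylene end. With labels on the reacting atoms, the transformation is `CC(C)[N:1]=[N+:5]=[N-:4].C[C:9](C)=[CH2:2]>>CC(C)[N:1]1[N:5]=[N:4][C:9](C)(C)[CH2:2]1`.

The product `CC(C)[N:1]1[CH2:2][C:9](C)(C)[N:4]=[N:5]1` contains a ring of five atoms as drawn, made up of three nitrogens and two carbons. The substituted nitrogen has joined the methylene end, and the bare nitrogen has joined the carbon with the two methyl groups. Two bonds form, N1-C2 and N4-C9. Within the azide, N1-N5 drops to a single bond, and in the alkene C2-C9 drops to a single bond as well. The formal charges on N5 and N4 are gone in the product.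

Three questions are open. How high does the energy stand along the way from the reactant end to the product end? Where on that way does the transition state lie? And how long and how strong are the two new bonds at given places on the path?

Two conventions are needed for the answers. Throughout, by bond order is meant the Wiberg bond order in the IAO basis. As for the energies, energies are given in electronic energy at B3LYP-D3(BJ)/def2-SVP in the gas phase, unless something else is named, and a barrier is counted from the complex of the two partners.

The reacting atoms N1, N5, N4, C9 and C2 form a ring of five atoms at the transition state, and the two contacts that close this ring are the quantities to watch. On the reactant side of the path, the distance between the isopropyl-bearing nitrogen and the methylene carbon stands beside the distance between the terminal nitrogen and the dimethyl-substituted carbon. The calculation finds that 23% into the stretch of the path in which the bonds change, the electronic energy at B3LYP-D3(BJ)/def2-SVP in the gas phase stands at 17.0 kcal/mol above the complex of the two partners; N1-C2 is 2.33 Å long (bond order 0.15), N4-C9 is 2.39 Å long (0.14).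

The next thing to settle is the location of the highest point. According to the computed path, the transition state comes at 42% of the stretch of the path in which the bonds change. As a verdict on its position, judged by how far the bond changes have come, the transition state is early.

A second place on the path, on the product side of the saddle point, allows the same two contacts and the energy to be inspected again. There, 49% into the stretch of the path in which the bonds change, the electronic energy at B3LYP-D3(BJ)/def2-SVP in the gas phase stands at 19.6 kcal/mol above the complex of the two partners; N1-C2 is 2.09 Å long (bond order 0.42), N4-C9 is 2.10 Å long (0.41).

What remains is the height of the climb itself. How does it come out on the path's own energy surface, and how with a second functional and basis set applied to the same geometries? The optimised saddle point corresponds to a 20.1 kcal/mol barrier in electronic energy above the complex of the two partners at B3LYP-D3(BJ)/def2-SVP in the gas phase. The single-point evaluation on these structures yields a 24.9 kcal/mol barrier in electronic energy above the complex of the two partners at ωB97M-V/def2-TZVP//B3LYP-D3(BJ)/def2-SVP in the gas phase.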